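The azide `Clc1ccc([N:6]=[N+:5]=[N-:4])cc1` carries a chlorophenyl ring on N6, the nitrogen at one end of its chain of three. N5 stands in the middle with the positive formal charge, and N4 stands at the other end with the negative one and bears no substituent. The alkene `C/[CH:1]=[CH:9]/OC(F)(F)F` has a double bond between C1 and C9. C1 bears the methyl group, C9 bears the trifluoromethoxy group, and each of the two carbons keeps one hydrogen.

In how many ways can these two molecules join? Each end of the azide chain must bond to one carbon of the alkene, and that allows two pairings. One is the path with the trifluoromethoxy-bearing carbon at the terminal nitrogen: `Clc1ccc([N:6]=[N+:5]=[N-:4])cc1.C/[CH:1]=[CH:9]/OC(F)(F)F>>C[C@H:1]1[N:6](c2ccc(Cl)cc2)[N:5]=[N:4][C@@H:9]1OC(F)(F)F`. On this path N6-C1 forms and N4-C9 forms. The other is the path with the trifluoromethoxy-bearing carbon at the substituted nitrogen: `Clc1ccc([N:6]=[N+:5]=[N-:4])cc1.C/[CH:1]=[CH:9]/OC(F)(F)F>>C[C@@H:1]1[N:4]=[N:5][N:6](c2ccc(Cl)cc2)[C@H:9]1OC(F)(F)F`. On this path N6-C9 forms and N4-C1 forms. Each product is a ring of five atoms holding N4, N5, N6, C1 and C9, and in each C1-C9 and N5-N6 drop to single bonds.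

Which pairing should have the lower barrier? The forecaster reasoned that the oxygen lone pair would push into the double bond despite the pull of the three fluorines. It reasoned that C1 would then be the nucleophilic end of the alkene, and it mistakenly thought that the methyl group would reinforce this, though a methyl on C1 pushes the π electrons the other way, towards C9. The forecaster thought that the chlorophenyl ring would delocalize charge onto N6 and leave N4 as the electrophilic site. The forecaster expected that matching C1 with N4 would give the lower barrier, with C9 placed on N6. The forecaster judged that the reverse pairing would fight the polarization of both molecules. The forecaster guessed a size for the gap between the two barriers as well.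

Unless something else is named, an energy here is an electronic energy at ωB97M-V/def2-TZVP on geometries from B3LYP-D3(BJ)/def2-SVP in the gas phase and a barrier is counted from the separated molecules. On the order of the two barriers, the blind forecast that the trifluoromethoxy-bearing carbon at substituted nitrogen path would have the lower barrier holds: the barrier in electronic energy above the separated molecules at ωB97M-V/def2-TZVP//B3LYP-D3(BJ)/def2-SVP in the gas phase on the trifluoromethoxy-bearing carbon at terminal nitrogen path, 23.4 kcal/mol, is higher than that on the trifluoromethoxy-bearing carbon at substituted nitrogen path, 21.4 kcal/mol. The blind forecast of 3.5 kcal/mol for the gap by which the trifluoromethoxy-bearing carbon at substituted nitrogen path would lie below the other, both barriers taken in electronic energy above the separated molecules at ωB97M-V/def2-TZVP//B3LYP-D3(BJ)/def2-SVP in the gas phase, came out 1.5 kcal/mol too large, which counts as a hit.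

How do the two barriers stand as a plain difference? Side by side, the barrier in electronic energy above the separated molecules at ωB97M-V/def2-TZVP//B3LYP-D3(BJ)/def2-SVP in the gas phase of the trifluoromethoxy-bearing carbon at terminal nitrogen path lies 2.0 kcal/mol above that of the trifluoromethoxy-bearing carbon at substituted nitrogen path. The trifluoromethoxy-bearing carbon at substituted nitrogen path is favoured over the trifluoromethoxy-bearing carbon at terminal nitrogen path, of the paths computed.

What do the two saddle points look like? The charges are IAO charges and the bond orders are of Wiberg's kind, in the IAO basis, at B3LYP-D3(BJ)/def2-SVP. On the position of the saddle points along their paths, the transition state is early in both paths. The distances of the two new bonds come next. For the pairing that puts C1 on N6, N6-C1 at the transition state of the trifluoromethoxy-bearing carbon at terminal nitrogen path, 2.14 Å, and N4-C9, 2.13 Å, are about the same. Turning to the rival pairing, N6-C9 at the transition state of the trifluoromethoxy-bearing carbon at substituted nitrogen path, 2.18 Å, is longer than N4-C1, 2.09 Å.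

Where does the charge sit at these saddle points? At the unsubstituted end of the azide, the charge on N4 at the transition state of the trifluoromethoxy-bearing carbon at substituted nitrogen path, -0.15 e, and that at the transition state of the trifluoromethoxy-bearing carbon at terminal nitrogen path, -0.16 e, are about the same. The carbons of the former double bond are the next place to look. The pairing that puts C9 on N4 shows a charge of 0.03 e on C9 at the transition state of the trifluoromethoxy-bearing carbon at terminal nitrogen path and a charge of -0.11 e on C1. The pairing that puts C9 on N6 shows a charge of 0.07 e on C9 at the transition state of the trifluoromethoxy-bearing carbon at substituted nitrogen path and a charge of -0.16 e on C1.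

What of the two ring products themselves? The reaction energy in electronic energy between the separate, relaxed molecules of the two sides at ωB97M-V/def2-TZVP//B3LYP-D3(BJ)/def2-SVP in the gas phase on the trifluoromethoxy-bearing carbon at substituted nitrogen path, -35.1 kcal/mol, is lower than that on the trifluoromethoxy-bearing carbon at terminal nitrogen path, -31.2 kcal/mol.

One question remains: how do the barriers stand at the level of the geometries themselves? The barrier in electronic energy above the separated molecules at B3LYP-D3(BJ)/def2-SVP in the gas phase on the trifluoromethoxy-bearing carbon at substituted nitrogen path, 14.5 kcal/mol, is lower than that on the trifluoromethoxy-bearing carbon at terminal nitrogen path, 16.5 kcal/mol.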